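`C/[N+:6]([O-:4])=[CH:9]/c1ccccc1F.c1cc([C:8]#[CH:1])co1`

Five atoms make up the ring in which the bonds change: O4, N6 and C9 on one molecule, C8 and C1 on the other. Trust nothing until the drawing has been read, atom by atom: `C/[N+:6]([O-:4])=[CH:9]/c1ccccc1F.c1cc([C:8]#[CH:1])co1>>C[N:6]1[O:4][CH:1]=[C:8](c2ccoc2)[C@@H:9]1c1ccccc1F`.

As drawn, from left to right, this step is a 1,3-dipolar cycloaddition of a nitrone to an alkyne.

Start with the left-hand molecule, `C/[N+:6]([O-:4])=[CH:9]/c1ccccc1F`. O4 carries the negative charge and N6 the positive one; N6 holds O4, a methyl group and a double bond to C9, and C9 bears a hydrogen and a fluorinated benzene ring. The other molecule, `c1cc([C:8]#[CH:1])co1`, has C8 and C1 joined by a triple bond; C8 stands on a furan ring, and C1 carries a hydrogen at the open end of the alkyne.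

Now the right-hand side, `C[N:6]1[O:4][CH:1]=[C:8](c2ccoc2)[C@@H:9]1c1ccccc1F`. Two bonds form, C9-C8 and O4-C1. C9-N6 drops to a single bond, and C8-C1, a triple bond on the left, is a double bond there. N6-O4 is drawn as a single bond on both sides. N6 and O4 carry no formal charge in the drawn ring, and C9 now holds four different groups.

Energies need a convention before they mean anything: the setting, unless another is named: electronic energy, B3LYP-D3(BJ)/def2-SVP, the gas phase, with a barrier measured from the complex of the two partners. Bond orders are Wiberg bond orders in the IAO basis.

Take C9 and C8, then O4 and C1. How far apart is each pair near the start of the stretch in which the bonds change? 3% into the stretch of the path in which the bonds change, the electronic energy at B3LYP-D3(BJ)/def2-SVP in the gas phase stands at 9.8 kcal/mol above the complex of the two partners; C9-C8 is 2.70 Å long (bond order 0.05), O4-C1 is 2.37 Å long (0.08).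

Where, then, does the transition state lie? The transition state is reached at 42% of the stretch of the path in which the bonds change.

How high does it stand, counted at two levels? The calculation gives a barrier of 20.5 kcal/mol in electronic energy above the complex of the two partners at B3LYP-D3(BJ)/def2-SVP in the gas phase. Beside it stands a barrier of 22.8 kcal/mol in electronic energy above the complex of the two partners at ωB97M-V/def2-TZVP//B3LYP-D3(BJ)/def2-SVP in the gas phase.

How far have the forming bonds come at the transition state? Early or late is judged here by the bond orders: on average the two forming bonds have come 34% of their way at the transition state (early under 40%, late over 60%), which makes it early; the place on the way, in per cent of the stretch, is a second measure. The path runs in one stage.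

Back to C9-C8 and O4-C1: how long are they past the transition state? 51% into the stretch of the path in which the bonds change, the electronic energy at B3LYP-D3(BJ)/def2-SVP in the gas phase stands at 18.9 kcal/mol above the complex of the two partners; C9-C8 is 2.17 Å long (bond order 0.41), O4-C1 is 1.84 Å long (0.56). At 51% of that stretch the path is not yet at its end: the energy there lies 52.9 kcal/mol above the minimum at the product end of the path. The step as a whole carries a reaction energy of -34.0 kcal/mol in electronic energy between the minima at the two ends of the path at B3LYP-D3(BJ)/def2-SVP in the gas phase.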